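`C[C:1]#[N+:7][S-:9].C/[CH:3]=[N:5]/c1ccc([N+](=O)[O-])cc1`

How does the barrier of this reaction change as the group on C1 is varied, and what changes with it?

The bonds to watch are C1-N5 and S9-C3, and the methyl member presents them as drawn: `C[C:1]#[N+:7][S-:9].C/[CH:3]=[N:5]/c1ccc([N+](=O)[O-])cc1>>C[C:1]1=[N:7][S:9][C@H:3](C)[N:5]1c1ccc([N+](=O)[O-])cc1`. Both are new bonds, made in the same step. No bond has to break completely: C1-N7 is triple in the reactant as drawn and double in the product, and N5-C3 drops to a single bond.

Read the two reactants apart. One is `C[C:1]#[N+:7][S-:9]`: C1 is triple-bonded to N7, N7 bears a formal plus charge, and S9, at the end of the chain, bears a formal minus charge. The other is `C/[CH:3]=[N:5]/c1ccc([N+](=O)[O-])cc1`: C3 is double-bonded to N5, C3 carries a methyl group and a hydrogen, and N5 carries a benzene ring with a nitro group at the opposite corner. C1 ends up bonded to N5, S9 ends up bonded to C3, and C1, N7 and S9 stay linked, so a ring closes. The product is a five-membered ring of two carbons, two nitrogens and one sulfur.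

What differs from member to member is the group on C1. Beside the methyl member stand `FC(F)[C:1]#[N+:7][S-:9]`, the difluoromethyl member, `N#CC[C:1]#[N+:7][S-:9]`, the cyanomethyl member, and `FC(F)(F)[C:1]#[N+:7][S-:9]`, the trifluoromethyl member. The second reactant is the same in all four. In each, the varied group is attached through a carbon directly to C1, one of the reacting atoms, two bonds away from N7 and three from S9. Two of the groups carry fluorine on that carbon: two fluorines in the difluoromethyl member and three in the trifluoromethyl member. The other two carry none: the methyl member has three hydrogens on that carbon, and the cyanomethyl member has two hydrogens and a cyano group. The atoms that take up the new bonds are the same throughout, and the ring that closes is built from the same atoms in all four.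

Two questions stay open. How high is the barrier for each member? And which other quantity changes from member to member along with it?

Now the heights, and one convention for them: unless something else is named, an energy here is an electronic energy at ωB97M-V/def2-TZVP on geometries from B3LYP-D3(BJ)/def2-SVP in the gas phase and a barrier is counted from the separated molecules. Start at the methyl member: the barrier in electronic energy above the separated molecules at ωB97M-V/def2-TZVP//B3LYP-D3(BJ)/def2-SVP in the gas phase for the methyl member, 2.2 kcal/mol, is higher than that for the difluoromethyl member, 0.5 kcal/mol. The cyanomethyl and trifluoromethyl members form the other pair, where the barrier in electronic energy above the separated molecules at ωB97M-V/def2-TZVP//B3LYP-D3(BJ)/def2-SVP in the gas phase for the cyanomethyl member, 0.1 kcal/mol, and that for the trifluoromethyl member, -0.8 kcal/mol, are about the same. The four members cover a range of 3.0 kcal/mol between the lowest and the highest value of the barrier in electronic energy above the separated molecules at ωB97M-V/def2-TZVP//B3LYP-D3(BJ)/def2-SVP in the gas phase in the series.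

Which quantity moves with these barriers? Take one at a time, beginning with the two sides of the reaction: how far below the separated reactants does the product lie in each member? In rising order of the reaction energy in electronic energy between the separate, relaxed molecules of the two sides at ωB97M-V/def2-TZVP//B3LYP-D3(BJ)/def2-SVP in the gas phase: the trifluoromethyl member, -51.2 kcal/mol, and the difluoromethyl member, -50.9 kcal/mol, and the cyanomethyl member, -50.2 kcal/mol, about the same; the methyl member, -43.0 kcal/mol.

Now the structure at the saddle point. Charges are IAO charges and bond orders are Wiberg bond orders in the IAO basis, at B3LYP-D3(BJ)/def2-SVP. How far along the path does that structure stand? The transition state is early in all four members. And in the methyl member, how do the two new bonds stand relative to each other? S9-C3 and C1-N5 are about equally far along at the transition state of the methyl member.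

The distances come next, one bond at a time. How long is C1-N5 at the transition state in each member? In rising order of the length of C1-N5 at the transition state: the trifluoromethyl member, 1.98 Å, and the difluoromethyl member, 1.99 Å, about the same; the cyanomethyl member, 2.03 Å, and the methyl member, 2.03 Å, about the same. And how long is S9-C3, the bond to the sulfur? In rising order of the length of S9-C3 at the transition state: the methyl member, 2.64 Å; the cyanomethyl member, 2.79 Å; the difluoromethyl member, 2.90 Å; the trifluoromethyl member, 3.07 Å. Does the barrier go along with the S9-C3 distance at the transition state?

Among the four members, in every pair that differs in both, the lower barrier in electronic energy above the separated molecules at ωB97M-V/def2-TZVP//B3LYP-D3(BJ)/def2-SVP in the gas phase goes with the longer S9-C3 distance at the transition state.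

Next come the charges at the transition state. N5 is the atom of the second reactant that bonds to C1. The calculation places -0.27 e on N5 at the transition state of the methyl member, and next to it -0.23 e on N5 at the transition state of the difluoromethyl member. The two other members carry -0.25 e on N5 at the transition state of the cyanomethyl member and -0.21 e on N5 at the transition state of the trifluoromethyl member. C1 itself, the atom that bears the varied group, is the one to read now. In rising order of the charge on C1 at the transition state: the trifluoromethyl member, 0.08 e; the difluoromethyl member, 0.11 e; the cyanomethyl member, 0.16 e; the methyl member, 0.19 e. Does the barrier go along with the charge on C1 at the transition state?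

Among the four members, in every pair that differs in both, the lower barrier in electronic energy above the separated molecules at ωB97M-V/def2-TZVP//B3LYP-D3(BJ)/def2-SVP in the gas phase goes with the less positive charge on C1 at the transition state.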